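What happens to the bonds in `C[C:9]1=[C:5](c2cccc(Cl)c2)[CH2:1][N:4]=[N:2][CH2:8]1>>C[C:9]([C:5](c1cccc(Cl)c1)=[CH2:1])=[CH2:8].[N:4]#[N:2]`, and what barrier does this step have?

Two bonds have to break, C1-N4 and C8-N2, and the remaining changes are changes of order between atoms that stay bonded. As drawn, from left to right, this step is a retro-Diels-Alder loss of dinitrogen from a 3,6-dihydropyridazine to a diene.

The reactant is a six-membered ring of four carbons and two nitrogens. Going round it, C1 is bonded to N4, N4 to N2, N2 to C8, C8 to C9, C9 to C5, and C5 closes the ring back to C1. The ring holds two double bonds, N2-N4 and C5-C9, and it carries no formal charge. C1 and C8 are its two methylene carbons: each bears two hydrogens and one nitrogen neighbour. C5 bears a phenyl ring with chlorine in the meta position, and C9 bears a methyl group. The ring is unsymmetrical as drawn, with C1 next to the aryl-bearing C5 and C8 next to the methyl-bearing C9. The aryl ring, its chlorine and the methyl group hold the same bonds on both sides of the arrow.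

Across the arrow, one molecule gives two. C1-C5 rises to a double bond, C9-C8 rises to a double bond, and C5-C9 drops to a single bond, which opens the ring into a chain with C1 and C8 as its methylene ends. N2-N4 rises to a triple bond, and the two nitrogens leave as dinitrogen, bonded to no carbon.

The geometries come from B3LYP-D3(BJ)/def2-SVP; the barriers, electronic energies in the gas phase, count from the reactant at its lowest located minimum. The barrier of this step: 13.6 kcal/mol at M06-2X/def2-TZVP; 14.7 kcal/mol at ωB97M-V/def2-TZVP; the move, +1.1 kcal/mol. The class's own record, 326 steps computed alike: a median move of +1.1 kcal/mol, eight of ten from +0.9 kcal/mol to +1.5 kcal/mol: this step lies inside that span. For a next step of this class computed alike: add the class's median to the barrier at M06-2X/def2-TZVP and allow for 0.4 kcal/mol: so near the sum came to the barrier at ωB97M-V/def2-TZVP in eight of ten or more of these steps. On this step itself 13.6 kcal/mol with the median added gives 14.7 kcal/mol, 0.0 kcal/mol from the 14.7 kcal/mol at ωB97M-V/def2-TZVP: within that allowance.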